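`CC1(C)[C@@H](C#N)[C@@H:7]2[C:3](=O)[O:2][C@H:5]1[CH:8]=[CH:6]2`

Question: with C7-C3 and C5-O2 as the bonds that have to break, what are the molecules on each side of `CC1(C)[C@@H](C#N)[C@@H:7]2[C:3](=O)[O:2][C@H:5]1[CH:8]=[CH:6]2>>O=[C:3]=[O:2].CC1(C)[C@@H](C#N)[CH:7]=[CH:6][CH:8]=[CH:5]1`, and which bonds are new on the product side?

The step drawn here, read from left to right, is a retro-Diels-Alder loss of carbon dioxide from the bicyclic adduct of a 2-pyrone and an alkene.

The reactant is a bicycle with C7 and C5 as its two bridgeheads, and three bridges join them: C3 and O2 as a cyclic ester, C6 and C8 as a carbon-carbon double bond, and a pair of saturated ring carbons. C7 carries one hydrogen and is bonded to the ring carbon that bears the cyano group. C5 carries one hydrogen and is bonded to the ring carbon that bears two methyl groups. C3 is the carbonyl carbon of the ester, and O2 is its ring oxygen. One product is carbon dioxide, made of C3, O2 and the carbonyl oxygen: O2-C3 rises to a double bond. The other product is a six-membered carbon ring with two double bonds. In that ring, C7-C6 and C8-C5 each rise to a double bond, and C6-C8 drops to a single bond.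

One set of geometries, optimised at B3LYP-D3(BJ)/def2-SVP, serves both levels; each reaction energy is taken between the separate, relaxed molecules of the two sides; the energies are electronic, in the gas phase.

This step's reaction energy is -4.2 kcal/mol at B3LYP-D3(BJ)/def2-SVP and -3.3 kcal/mol at ωB97M-V/def2-TZVP: the reaction energy shifts by +0.9 kcal/mol.

In this class, with 384 steps counted, the same change of level shifts the reaction energy by +1.5 kcal/mol in the median, by +0.7 kcal/mol to +2.7 kcal/mol in eight of ten; among those counted, this step lies inside that span.

Given a further step of the class, the estimate of the reaction energy at ωB97M-V/def2-TZVP is the value at B3LYP-D3(BJ)/def2-SVP plus 1.5 kcal/mol, with a margin of 1.2 kcal/mol, that span's farthest reach from its median; such a margin covers the move from one level to the other and says nothing of the error left at the second.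

This step by the rule: -4.2 kcal/mol plus 1.5 kcal/mol comes to -2.7 kcal/mol; the calculation at ωB97M-V/def2-TZVP has -3.3 kcal/mol, a gap of 0.6 kcal/mol, inside the margin.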